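The bonds to be made and broken stand labelled in `[H]/[O+:4]=[C-:1]/[CH:7](O)[C:5](N)=O>>N[C:5](=O)/[C:1]([OH:4])=[CH:7]/O`. In this step, as in every member of its class, a carbon-carbon bond forms, a carbon-carbon bond breaks, a carbon-carbon single bond becomes a double bond and a carbon-oxygen double bond becomes a single bond; the members are steps that start from one molecule, all from a public data set and recomputed here. The class takes in which changing bonds share an atom and leaves out all else in a structure; in size the members go up to 10 non-hydrogen atoms. The reactant is one open chain of three carbons, with C7 in the middle, joined to C1 on one side and to C5 on the other. C1 carries no hydrogen and has a formal negative charge; its other neighbour is O4, joined by a double bond, and O4 has a formal positive charge and one hydrogen. C7 bears one hydrogen and a hydroxyl group. C5 is the carbon of a primary amide group, with its carbonyl oxygen and its amino group. The step takes C5 off C7 and puts it on C1: C5-C1 forms and C5-C7 breaks. C1-O4 drops to a single bond and C7-C1 rises to a double bond. At the saddle point three of the four labelled atoms form a ring, and the other labelled atom lies outside it. The product has no formal charges; new in it are the C5-C1 bond and the C7-C1 double bond, and C1 now bears the amide group and a hydroxyl group made from O4. Electronic energies in the gas phase, barriers from the minimum at the reactant end of the path; both levels on geometries from B3LYP-D3(BJ)/def2-SVP. At M06-2X/def2-TZVP this step's barrier is 13.9 kcal/mol, at ωB97M-V/def2-TZVP 15.2 kcal/mol: a move by +1.3 kcal/mol. In its class, 62 steps computed alike, the same change comes to +1.8 kcal/mol in the median and to between +1.2 kcal/mol and +3.1 kcal/mol in eight of ten: this step lies inside that span. What to allow for on a next step of this class computed alike: 1.3 kcal/mol around the barrier at M06-2X/def2-TZVP with the class's median added, as in eight of ten or more of these steps. Left as it stands, this step's 13.9 kcal/mol at M06-2X/def2-TZVP lies 1.3 kcal/mol from its barrier at ωB97M-V/def2-TZVP; with the median added the sum reads 15.7 kcal/mol and misses by 0.5 kcal/mol: within the allowance. This step is itself among the 62 steps counted.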